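`O[c:5]1[n:2][cH:7][nH:9][cH:8]1`

The two reactions differ in one group only: the oxygen substituent on C5 carries a hydrogen in the hydroxy member, `O[c:5]1[cH:8][nH:9][cH:7][n:2]1`, and a methyl group in the methoxy member, `CO[c:5]1[cH:8][nH:9][cH:7][n:2]1`. The changed atom is thus two bonds removed from the ring; the oxygen itself stays attached to C5 in both. C5 keeps all its neighbours in the drawn structures, yet it belongs to the five reacting atoms, and in the product it bears the formal negative charge next to the positively charged N2. The reaction, written for the hydroxy member as `O[c:5]1[n:2][cH:7][nH:9][cH:8]1>>[H]/[N:9]=[CH:8]/[C-:5](O)[N+:2]#[CH:7]`, opens the five-membered ring. N9-C7 breaks, and the chain that remains runs from N9 through C8, C5 and N2 to C7.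

What does a methyl group in place of a hydrogen, at that distance from the breaking bond, do to the cost of opening the ring? Does the transition state change its shape? Where does the step end in each case?

For what comes next, energies are given in electronic energy at ωB97M-V/def2-TZVP//B3LYP-D3(BJ)/def2-SVP in the gas phase, unless something else is named, and a barrier is counted from the minimum at the reactant end of the path. At this level of theory, going from the hydroxy member to the methoxy member lowers the barrier by 2.2 kcal/mol, from 74.1 kcal/mol to 71.9 kcal/mol. The geometries' own level gives a barrier for the hydroxy member of 69.3 kcal/mol at B3LYP-D3(BJ)/def2-SVP and a barrier for the methoxy member of 67.3 kcal/mol at B3LYP-D3(BJ)/def2-SVP.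

The transition states are taken next, beginning with the one bond that is cut in the drawing. As a convention, bond orders are Wiberg bond orders in the IAO basis, at B3LYP-D3(BJ)/def2-SVP. The calculation places N9-C7 at 2.62 Å at the transition state of the hydroxy member, and there N9-C7 has covered 90% of the way to its product bond order. The other saddle point has N9-C7 at 2.61 Å at the transition state of the methoxy member, and N9-C7 has covered 90% of the way to its product bond order. Set side by side, the two members are about the same in the N9-C7 distance and the share of its change in bond order that N9-C7 has made, all at the transition state. As to position along the path, the calculation finds that the transition state is late in both members.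

What remains is the end of the step, the open-chain product with its separated formal charges on C5 and N2. At this level of theory, the reaction energy in electronic energy between the minima at the two ends of the path at ωB97M-V/def2-TZVP//B3LYP-D3(BJ)/def2-SVP in the gas phase for the hydroxy member, 72.2 kcal/mol, is higher than that for the methoxy member, 70.2 kcal/mol. What comes with the lower barrier in this pair?

In this pair the lower barrier at ωB97M-V/def2-TZVP goes with the lower reaction energy between the minima at the two ends of the path.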